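The bonds to be broken in `C[C@@H:2]1[CH:9]=[C:4](C2CC2)[CH2:5][S:8]1(=O)=O>>C/[CH:2]=[CH:9]/[C:4](C1CC1)=[CH2:5].O=[S:8]=O` are C2-S8 and C5-S8. What has to be made is double-bond character: C2-C9 rises to a double bond and C4-C5 rises to a double bond, while C9-C4 drops to a single bond. The five-membered ring of the reactant, with C2, C9, C4, C5 and S8 as its atoms, opens, and S8 leaves with its two oxygens. C2 carries the methyl group and C4 the cyclopropyl group. As drawn, from left to right, this step is a cheletropic loss of sulfur dioxide from a 3-sulfolene to a diene.

The saddle point of this step and the minima on both sides were optimised at B3LYP-D3(BJ)/def2-SVP in the gas phase. Every other level is a single point on those geometries. What height does the saddle point have at the level of its own geometry? What do the other levels give for it? And how large is the shift at each of them?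

To begin with the height: for the energies that come, barriers are counted from the reactant at its lowest located minimum; unless something else is named they are given in electronic energy, in the gas phase, at B3LYP-D3(BJ)/def2-SVP. On that count the step has a barrier in electronic energy above the reactant at its lowest located minimum at B3LYP-D3(BJ)/def2-SVP in the gas phase that comes to 18.3 kcal/mol.

What does a second basis set make of this saddle point? On those geometries, it yields a barrier in electronic energy above the reactant at its lowest located minimum at B3LYP-D3(BJ)/6-31G(d)//B3LYP-D3(BJ)/def2-SVP in the gas phase that comes to 20.9 kcal/mol.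

A second functional comes next, in two basis sets. With the first of the two, the calculation finds a barrier in electronic energy above the reactant at its lowest located minimum at M06-2X/6-311+G(d,p)//B3LYP-D3(BJ)/def2-SVP in the gas phase that comes to 27.3 kcal/mol. With the other, the step shows a barrier in electronic energy above the reactant at its lowest located minimum at M06-2X/def2-TZVP//B3LYP-D3(BJ)/def2-SVP in the gas phase that comes to 30.8 kcal/mol.

Two further functionals remain, each with one basis set. One of them brings a barrier in electronic energy above the reactant at its lowest located minimum at PBE0-D3(BJ)/def2-TZVP//B3LYP-D3(BJ)/def2-SVP in the gas phase that comes to 30.6 kcal/mol. On the same geometries, the other returns a barrier in electronic energy above the reactant at its lowest located minimum at ωB97X-D/def2-TZVP//B3LYP-D3(BJ)/def2-SVP in the gas phase that comes to 32.3 kcal/mol.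

Now the two sides of the reaction: the reactant on one, the diene and sulfur dioxide on the other. In the order used for the barriers, the step opens with a 9.5 kcal/mol reaction energy in electronic energy between the separate, relaxed molecules of the two sides at B3LYP-D3(BJ)/def2-SVP in the gas phase. Next stands a 12.9 kcal/mol reaction energy in electronic energy between the separate, relaxed molecules of the two sides at B3LYP-D3(BJ)/6-31G(d)//B3LYP-D3(BJ)/def2-SVP in the gas phase. The second functional brings a 15.2 kcal/mol reaction energy in electronic energy between the separate, relaxed molecules of the two sides at M06-2X/6-311+G(d,p)//B3LYP-D3(BJ)/def2-SVP in the gas phase. Its partner comes out with a 17.5 kcal/mol reaction energy in electronic energy between the separate, relaxed molecules of the two sides at M06-2X/def2-TZVP//B3LYP-D3(BJ)/def2-SVP in the gas phase. The third functional yields a 25.5 kcal/mol reaction energy in electronic energy between the separate, relaxed molecules of the two sides at PBE0-D3(BJ)/def2-TZVP//B3LYP-D3(BJ)/def2-SVP in the gas phase. The list closes with a 17.8 kcal/mol reaction energy in electronic energy between the separate, relaxed molecules of the two sides at ωB97X-D/def2-TZVP//B3LYP-D3(BJ)/def2-SVP in the gas phase.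

What remains is the shift of each barrier against the level of the geometry, taken in the same order. To start with, going from B3LYP-D3(BJ)/def2-SVP to B3LYP-D3(BJ)/6-31G(d)//B3LYP-D3(BJ)/def2-SVP, in electronic energy in the gas phase, raises the barrier, counted from the reactant at its lowest located minimum, by 2.6 kcal/mol. Next, going from B3LYP-D3(BJ)/def2-SVP to M06-2X/6-311+G(d,p)//B3LYP-D3(BJ)/def2-SVP, in electronic energy in the gas phase, raises the barrier, counted from the reactant at its lowest located minimum, by 9.0 kcal/mol. With the other basis set of that pair, going from B3LYP-D3(BJ)/def2-SVP to M06-2X/def2-TZVP//B3LYP-D3(BJ)/def2-SVP, in electronic energy in the gas phase, raises the barrier, counted from the reactant at its lowest located minimum, by 12.5 kcal/mol. Of the two that remain, going from B3LYP-D3(BJ)/def2-SVP to PBE0-D3(BJ)/def2-TZVP//B3LYP-D3(BJ)/def2-SVP, in electronic energy in the gas phase, raises the barrier, counted from the reactant at its lowest located minimum, by 12.2 kcal/mol. Finally, going from B3LYP-D3(BJ)/def2-SVP to ωB97X-D/def2-TZVP//B3LYP-D3(BJ)/def2-SVP, in electronic energy in the gas phase, raises the barrier, counted from the reactant at its lowest located minimum, by 13.9 kcal/mol.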